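`[CH2:8]=[N+:6]=[N-:4].C1COC([C:9]#[N:5])O1>>C1COC([C:9]2=[N:5][N:4]=[N:6][CH2:8]2)O1`

`C[CH:8]=[N+:6]=[N-:4].C1COC([C:9]#[N:5])O1>>C[C@@H:8]1[N:6]=[N:4][N:5]=[C:9]1C1OCCO1`

The two reactions shown share their class: either one, taken from left to right as drawn, is a 1,3-dipolar cycloaddition of a diazo compound to a cyano group.

A single change separates the two structures: the hydrogen member has a hydrogen atom on C8 where the methyl member has a methyl group. On the left-hand side of each reaction stand two molecules. One is a diazo compound with the chain C8, N6, N4, a positive formal charge on N6 and a negative formal charge on N4. The other is a dioxolane ring that bears the cyano group, C9 and N5, on its carbon between the two oxygen atoms. On the right-hand side stands one molecule, in which a new five-membered ring of C8, N6, N4, N5 and C9 is joined through C9 to the dioxolane ring. Two bonds form, C8-C9 and N4-N5, and they close this ring. Neither formal charge is present on the right-hand side. C8-N6 is double on the left-hand side and single on the right-hand side; C9-N5 is triple on the left-hand side and double on the right-hand side. No pair of atoms bonded on the left-hand side is unbonded on the right-hand side. The methyl group stands directly on C8, an atom whose bonds change: on the left-hand side on the diazo carbon, on the right-hand side on the ring carbon bonded to C9 and N6.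

Reaction energies are ranked with their signs, the more negative being the lower, and not ranked at 1.0 kcal/mol or less apart; both reaction energies are defined alike: the difference between the separate, relaxed molecules of the two sides, with the left-hand side subtracted; the level B3LYP-D3(BJ)/def2-SVP and the gas phase are common to the four reaction energies; the structures of reactants and products were optimised once, at B3LYP-D3(BJ)/def2-SVP, and their harmonic frequencies come from that level too; in the zero-point-corrected energy each molecule's electronic energy is raised by the zero-point energy of its harmonic vibrations. The reaction energies in electronic energy are -14.7 kcal/mol (the hydrogen member) and -16.9 kcal/mol (the methyl member), so that the methyl member lies 2.2 kcal/mol lower. In the zero-point-corrected energy, -10.1 kcal/mol is computed as the reaction energy of the hydrogen member, -12.6 kcal/mol as that of the methyl member: a difference of 2.5 kcal/mol, and the methyl member lies lower. The difference, the methyl member's reaction energy less the hydrogen member's, is itself a reaction energy: that of a formal exchange, the methyl member's reaction run forwards and the hydrogen member's run backwards. On going from electronic energy to the zero-point-corrected energy the reaction energy of the hydrogen member shifts by +4.6 kcal/mol, the one of the methyl member by +4.3 kcal/mol: the difference goes from -2.2 kcal/mol to -2.5 kcal/mol, a change of 0.3 kcal/mol. In this class, where 47 pairs of 39 reactions are counted, 0.2 kcal/mol is the median size of a difference's change, 4.2 kcal/mol that of a reaction energy's shift; in eight pairs out of ten the change is 0.8 kcal/mol or less; for the 38 pairs that can be ranked in electronic energy, the ranking in the zero-point-corrected energy is the same in 35, reversed in none and too close to call in 3; this pair was itself counted. If the pair is a new one of this class, carry the difference in electronic energy over unchanged; eight times out of ten the difference in the zero-point-corrected energy lies within 0.8 kcal/mol of that; the ranking is kept in 35 of 38 ranked pairs; one reaction energy alone shifts by 4.2 kcal/mol in the median, at least double the 0.2 kcal/mol of a difference; the counts compare one setting with the other and give no verdict on the harmonic treatment. This pair: a change of 0.3 kcal/mol in the difference, within the 0.8 kcal/mol that covers eight pairs in ten; the methyl member stays the lower member, in electronic energy and in the zero-point-corrected energy.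

How often such an estimate holds was counted on some computed cases of the class; for further cases it may hold less often.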